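At the reactant end of the path the two partners are still separate molecules, each with every bond as drawn: `COC(=O)[N-:2]/[N+:8](C)=[N:1]/C.C[C:3]#[C:6]CC#N>>COC(=O)[N:2]1[N:8](C)[N:1](C)[C:6](CC#N)=[C:3]1C`. The step drawn here, read from left to right, is a 1,3-dipolar cycloaddition of an azimine to an alkyne. The azimine is `C/[N:1]=[N+:8](\C)[N-:2]C(=O)OC`, an open chain of three nitrogen atoms. Its middle atom, N8, carries a methyl group and the formal positive charge; it is joined to N1 by a double bond and to N2 by a single bond. N1, one end of the chain, carries a methyl group and no formal charge. N2, the other end, carries the formal negative charge and a methoxycarbonyl group, whose carbonyl carbon is the atom bonded to N2. The alkyne is `C[C:3]#[C:6]CC#N`. Its triple bond links C3 and C6, and neither of these carbons carries a hydrogen. C3 bears a methyl group. C6 bears a cyanomethyl group: a methylene carbon stands on C6, and the cyano group stands on that methylene carbon. The cyano group and the ester group appear unchanged on the right-hand side of the reaction.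

Two bonds form between the partners. N1-C6 forms between the end of the chain that bears the methyl group and the alkyne carbon that bears the cyanomethyl group. N2-C3 forms between the end of the chain that bears the methoxycarbonyl group and the alkyne carbon that bears the methyl group. No bond breaks outright. N1-N8 drops to a single bond, and C6-C3 drops to a double bond. The product is `COC(=O)[N:2]1[C:3](C)=[C:6](CC#N)[N:1](C)[N:8]1C`, which has no formal charges. Its ring has five members, three nitrogen atoms in a row and two carbon atoms, and it holds one carbon-carbon double bond. Every atom of that ring keeps the group it brought along: the methoxycarbonyl group on N2, a methyl group on N8, a methyl group on N1, the cyanomethyl group on C6 and a methyl group on C3. A bond's progress is the share made of its change in Wiberg bond order from end to end of the path; the energies, electronic, in the gas phase, at B3LYP-D3(BJ)/def2-SVP, count from the complex of the two partners. The barrier comes to 22.0 kcal/mol, the reaction energy to -43.2 kcal/mol. The saddle point in numbers: N1-C6 2.14 Å (bond order 0.35) and N2-C3 2.17 Å (bond order 0.30). 31%: so far, on the mean, the two forming bonds have come at the saddle point; over 158 steps of the class, computed alike, the median is 30%, and the middle eight tenths run from 28% to 32%: this step lies at the upper edge of that span, within a point of its end. These steps split at their median reaction energy, -51.5 kcal/mol: the more downhill half has its saddle points at a median of 29%, the other half at 30%: within a point of each other: in this class the two halves do not part; this step is of the less downhill half. Three classes computed alike, in the order of their median reaction energies, each with that median and with the median of how far the bonds have come at its saddle points: this step's own class, 158 steps: -51.5 kcal/mol, 30%; 209 steps of the kind a four-electron ring opening of a 2H-oxete: -27.6 kcal/mol, 48%; 210 steps of the kind a Diels-Alder reaction of an azine with an alkene: -7.0 kcal/mol, 42%. On a next step of this step's class allow for 2 points to either side of the class's median: eight of ten or more of its steps lie within that. At the more reliable ωB97M-V/def2-TZVP the median reaction energy for the Diels-Alder reaction of an azine with an alkene would be about -13 kcal/mol in place of -7.0 kcal/mol.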